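A: Take the 4-pyridyl member as drawn, `CO[B:2](OC)[C@H:5]1[CH:3]=[CH:1][CH:7]=[C:6]1c1ccncc1>>CO[B:2](OC)[C@@:6]1(c2ccncc2)[CH:5]=[CH:3][CH:1]=[CH:7]1`. The dimethoxyboryl group sits on ring carbon C5, and the neighbouring ring carbon C6 carries the 4-pyridyl group.

B: And the other member?

A: `CO[B:2](OC)[C@@H:5]1[CH:3]=[CH:1][CH:7]=[C:6]1OC`, the same five-membered ring with a methoxy group on C6. The one change stands on an atom that gains a bond: B2-C6 forms and B2-C5 breaks. In the drawn product, C5-C3 and C7-C1 rise to double bonds, while C6-C7 and C1-C3 drop to single bonds.

B: What should the change do, judging from the structures alone?

A: The forecaster pictured the boron as a cationic migrating piece over C5 and C6, with the ring growing anion-like. The barrier would then depend on how well the group on C6 tolerates negative charge in the ring. The 4-pyridyl ring should accept density and stabilise that ring, and this should outweigh the conjugation lost as C6 pyramidalises. The forecaster reasoned that the methoxy oxygen would push density into the ring and destabilise it. The forecaster concluded that the 4-pyridyl member would migrate more easily, and that the gap would have a definite size.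

B: And the barriers?

A: What follows is electronic energy at ωB97M-V/def2-TZVP on geometries from B3LYP-D3(BJ)/def2-SVP in the gas phase, with each barrier counted from the reactant at its lowest located minimum, wherever nothing else is named. For the two barriers, the blind forecast that the 4-pyridyl member would have the lower barrier holds: the barrier in electronic energy above the reactant at its lowest located minimum at ωB97M-V/def2-TZVP//B3LYP-D3(BJ)/def2-SVP in the gas phase for the methoxy member, 25.3 kcal/mol, is higher than that for the 4-pyridyl member, 20.2 kcal/mol. The blind forecast of 3.0 kcal/mol for the gap by which the 4-pyridyl member would lie below the other, both barriers taken in electronic energy above the reactant at its lowest located minimum at ωB97M-V/def2-TZVP//B3LYP-D3(BJ)/def2-SVP in the gas phase, came out 2.1 kcal/mol too small.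

B: Going from one member to the other, what stands in the calculation?

A: With methoxy in place of 4-pyridyl on C6, the barrier in electronic energy above the reactant at its lowest located minimum at ωB97M-V/def2-TZVP//B3LYP-D3(BJ)/def2-SVP in the gas phase of the methoxy member lies 5.1 kcal/mol above that of the 4-pyridyl member.

B: Now the transition states. Where do they stand on the path?

A: By bond order is meant the Wiberg bond order in the IAO basis, at B3LYP-D3(BJ)/def2-SVP. In the calculation, the transition state is central in both members.

B: Take B2-C6, at the atom bearing the group, and then B2-C5. How far has each come?

A: The two members are about the same in the mean share of their change in bond order that the two forming and breaking bonds have made, the share of its change in bond order that B2-C6 has made, the share of its change in bond order that B2-C5 has made and the synchronicity, all at the transition state.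

B: And inside the methoxy member?

A: B2-C6 and B2-C5 are about equally far along at the transition state of the methoxy member.

B: Where does the step end? C6 carries boron and the varied group in `COB(OC)C1(c2ccncc2)C=CC=C1`.

A: The reaction energy in electronic energy between the reactant and the product, each at its lowest located minimum at ωB97M-V/def2-TZVP//B3LYP-D3(BJ)/def2-SVP in the gas phase for the 4-pyridyl member, 8.4 kcal/mol, is lower than that for the methoxy member, 13.3 kcal/mol.

B: And at the level used for the geometries?

A: The barrier in electronic energy above the reactant at its lowest located minimum at B3LYP-D3(BJ)/def2-SVP in the gas phase for the methoxy member, 25.1 kcal/mol, is higher than that for the 4-pyridyl member, 21.9 kcal/mol.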